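Student: Which bonds change in this step, and what can I take from its barrier?

Tutor: Look first at what sits on the reacting atoms in `C=C/[CH:5]=[N+:2](/C)[O-:6].CC(=O)[C:3]#[CH:4]>>C=C[C@@H:5]1[N:2](C)[O:6][C:3](C(C)=O)=[CH:4]1`. The step drawn here, read from left to right, is a 1,3-dipolar cycloaddition of a nitrone to an alkyne. In the nitrone, C5 carries one hydrogen and a vinyl group and is double-bonded to N2. N2 also carries a methyl group and O6, with a formal positive charge on N2 and a formal negative charge on O6. In the alkyne, C3 and C4 share the triple bond: C3 carries an acetyl group, and C4 is the terminal carbon with one hydrogen. Two bonds form: C5-C4 joins the carbon of the nitrone to the hydrogen-bearing carbon of the alkyne, and O6-C3 joins the oxygen to the acetyl-bearing carbon. C5-N2 drops to a single bond, and C4-C3 is a double bond in the product. The product is a five-membered ring of C5, N2, O6, C3 and C4 with no formal charges, and C5 in it is a stereocentre.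

The level is B3LYP-D3(BJ)/def2-SVP throughout, and the kind of energy is electronic; the geometries are those optimised in the gas phase, and a solvent model enters by single-point energies on them; barriers are heights above the separated molecules. This step has a barrier of 6.1 kcal/mol in the gas phase and one of 7.8 kcal/mol in a conductor-like polarizable continuum model of toluene; the shift with the change of medium is +1.7 kcal/mol. With 474 steps of this class counted, the shift of the barrier has +2.1 kcal/mol as its median and +1.3 kcal/mol to +2.7 kcal/mol as the span of eight in ten; this step belongs to those counted and lies within that span. With a further step of the class in view, the estimate of the barrier in the conductor-like model of toluene is the value in the gas phase plus 2.1 kcal/mol, the margin being 0.8 kcal/mol (so far does the span reach from its median); the margin takes up the spread of the shift: how near a continuum model comes to a real solvent is another matter. On the present step 6.1 kcal/mol plus 2.1 kcal/mol comes out at 8.2 kcal/mol; the calculation in the conductor-like model of toluene gives 7.8 kcal/mol, and that leaves 0.4 kcal/mol, inside the margin; with nothing added the gap would be 1.7 kcal/mol.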